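What the forecaster could see was the structures, the bonds that change, the level and the medium; it saw no number of the calculation. The step in view is `C[C:3]1(C)[C:5](=O)[O:6][C@H:7]1c1ncco1>>C[C:3](C)=[C:5]=O.c1coc([CH:7]=[O:6])n1`. The step drawn here, read from left to right, is a [2+2] cycloreversion of a beta-lactone to a ketene and a carbonyl compound.

The reactant holds a four-membered ring of C3, C5, O6 and C7. C3 carries two methyl groups, C5 is the carbonyl carbon, and C7 carries the oxazole ring and one hydrogen. Two bonds of that ring break, C3-C7 and O6-C5. C3-C5 rises to a double bond in the ketene, and C7-O6 rises to a double bond in the aldehyde.

The forecaster reasoned that the step would be strongly endothermic, since two ring bonds would be traded for pi bonds and a high-energy ketene. The forecaster concluded that the transition state should lie late and look like the separated fragments. The forecaster argued that the methyl groups on C3 and the oxazole ring on C7 would stabilize the character developing at these carbons as C3-C7 stretched. It pictured that bond stretched beyond bonding distance at the saddle point. The forecaster judged that the ester-like linkage of O6 to C5 would be strong, and it expected partial bonding there to remain. From this the forecaster inferred a value for the barrier and a distance for each of the two breaking bonds.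

The energies come next. The level is ωB97M-V/def2-TZVP//B3LYP-D3(BJ)/def2-SVP in the gas phase and the energies are given in free energy (harmonic, 1 M), unless something else is named; a barrier is counted from the minimum at the reactant end of the path. The path has a single stage. The calculation arrives at a reaction energy of 25.2 kcal/mol in free energy (harmonic, 1 M) between the minima at the two ends of the path at ωB97M-V/def2-TZVP//B3LYP-D3(BJ)/def2-SVP in the gas phase. For the climb itself it yields a barrier in free energy (harmonic, 1 M) above the minimum at the reactant end of the path at ωB97M-V/def2-TZVP//B3LYP-D3(BJ)/def2-SVP in the gas phase that comes to 59.5 kcal/mol. The blind forecast of 42.0 kcal/mol for the barrier in free energy (harmonic, 1 M) above the minimum at the reactant end of the path at ωB97M-V/def2-TZVP//B3LYP-D3(BJ)/def2-SVP in the gas phase came out 17.5 kcal/mol too low.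

The geometry of the ring comes next. Along the path the calculation has C3-C7 measuring 1.57 Å at the reactant end of the path and C3-C7 measuring 2.42 Å at the transition state. The forecast of 2.25 Å for C3-C7 came out 0.17 Å too short. The carbon-oxygen bond of the ring is the other question. The computed path has O6-C5 measuring 1.37 Å at the reactant end of the path and O6-C5 measuring 1.80 Å at the transition state. On this bond, the forecast of 1.85 Å for O6-C5 came out 0.05 Å too long, which counts as a hit.

Distances leave open how much bonding remains at each position. By bond order is meant the Wiberg bond order in the IAO basis, by charge the IAO charge, at B3LYP-D3(BJ)/def2-SVP. The two breaking bonds show a C3-C7 bond order of 0.24 at the transition state and an O6-C5 bond order of 0.41. The other two ring bonds carry a C3-C5 bond order of 1.34 and a C7-O6 bond order of 1.35. The calculation also assigns a synchronicity of 0.90 at the transition state. C3-C7 stands at 74% of its change in bond order at the transition state, and O6-C5 stands at 61% of its change in bond order. On average the two breaking bonds stand at 67% of their change in bond order. As for the position of the saddle point along the path, the blind forecast that the transition state would be late holds: the saddle point is late.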